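`c1ccc([N+:1](=[CH2:3])[O-:7])cc1.N#C/[CH:2]=[CH:9]/C#N>>N#C[C@H:2]1[CH2:3][N:1](c2ccccc2)[O:7][C@@H:9]1C#N`

`C1CC1[N+:1](=[CH2:3])[O-:7].N#C/[CH:2]=[CH:9]/C#N>>N#C[C@@H:2]1[CH2:3][N:1](C2CC2)[O:7][C@H:9]1C#N`

As drawn, from left to right, either reaction is a 1,3-dipolar cycloaddition of a nitrone to an alkene.

One swap between the two drawings: the group on N1 is a phenyl ring in the phenyl member and a cyclopropyl ring in the cyclopropyl member. Every other atom is the same, so the bond changes get told once for both.

One molecule in each member is a nitrone. Its methylene end, C3, is double-bonded to N1, N1 carries a formal plus charge and O7 a formal minus charge. The phenyl ring has six carbons, the cyclopropyl ring has three, and each is attached to N1 through one ring carbon. The other molecule, shared by both members, is an alkene with C2 double-bonded to C9. Each of those two carbons carries one cyano group and one hydrogen, and the two cyano groups are trans.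

Two new bonds: C3-C2 forms, and O7-C9 forms. C3-N1 drops to a single bond. C2-C9 drops to a single bond as well. Nothing breaks outright, as drawn.

The changed group sits directly on N1, an atom that forms no new bond but gives up its double bond to C3. No bond within the group changes.

Each product is an isoxazolidine, a saturated five-membered ring running N1, C3, C2, C9, O7 and back to N1. It keeps the phenyl or cyclopropyl ring on N1 and a cyano group on each of C2 and C9, which are stereocentres as drawn. N1 and O7 carry no formal charge there.

A barrier means, for both members, the height above the separated molecules; the barriers are given in electronic energy, in the gas phase; gaps of 1.0 kcal/mol or less are left uncalled; each structure is the one optimised at B3LYP-D3(BJ)/def2-SVP, whatever the level of its energy.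

For the phenyl member the barrier at M06-2X/def2-TZVP is 3.9 kcal/mol, for the cyclopropyl member it is 6.6 kcal/mol; the gap is 2.7 kcal/mol, and the lower barrier is the phenyl member's.

At ωB97M-V/def2-TZVP one finds a barrier of 3.1 kcal/mol for the phenyl member and of 5.7 kcal/mol for the cyclopropyl member; the gap is 2.6 kcal/mol, and the lower barrier is the phenyl member's.

With the change of level the phenyl member's barrier moves by -0.8 kcal/mol and the cyclopropyl member's by -0.9 kcal/mol; the gap, the cyclopropyl member's barrier less the phenyl member's, goes from +2.7 kcal/mol to +2.6 kcal/mol: a move of 0.1 kcal/mol.

Among 268 counted pairs that 330 reactions of the class form, a gap moves by 0.2 kcal/mol in the median where a barrier moves by 0.7 kcal/mol (sizes alone), and by 0.5 kcal/mol or less in eight pairs of ten; counted over the 170 pairs whose gap is called at M06-2X/def2-TZVP: the same order at ωB97M-V/def2-TZVP in 159, the other order in none, too close to call in 11; this pair is among those counted.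

For a further pair of this class, what the gap is at M06-2X/def2-TZVP serves as the estimate at ωB97M-V/def2-TZVP, and eight of ten stay within 0.5 kcal/mol of that; a single barrier is another matter: its median move, 0.7 kcal/mol, is at least twice the gap's, 0.2 kcal/mol; how true either level is lies outside these numbers.

The gap of this pair moves by 0.1 kcal/mol, which lies within the 0.5 kcal/mol that covers eight cases of ten; the pair's order holds: the phenyl member has the lower barrier at M06-2X/def2-TZVP and at ωB97M-V/def2-TZVP.

How often such an estimate holds was counted on some computed cases of the class; for further cases it may hold less often.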